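What is the barrier of this step, when one saddle point can be quoted as several different numbers?

Begin with the structures: `[CH2:5]=[N+:8]=[N-:6].CCN=[C:4]=[S:7]>>CC/N=[C:4]1/[N:6]=[N:8][CH2:5][S:7]1`. On the left, C5 is a methylene end bonded to N8, and N8 is bonded to the terminal N6. C4 is the central carbon of the isothiocyanate, with S7 on one side and a nitrogen bearing an ethyl group on the other. On the right, C5-S7 and N6-C4 are new bonds, and C4, N6, N8, C5 and S7 make a five-membered ring with the ethyl-bearing nitrogen outside it.

The step drawn here, read from left to right, is a 1,3-dipolar cycloaddition of a diazo compound to an isothiocyanate. This way round at the carbon-sulfur double bond is computed here as a rival to the others; whether partners of these two kinds take it in an experiment is not said here.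

Before any calculation, let us see what one would expect from these drawings. From these structures the forecaster reasoned that C4 should be electrophilic between its two heteroatoms. It expected the neighbouring nitrogen to lower the accepting orbital on C4. The forecaster reasoned that the carbon-sulfur pi bond would be weak and easily distorted. It thought the linear cumulene would need little distortion energy to reach the transition state. For the reaction energy, the forecaster reasoned that two new sigma bonds would replace a weak pi bond and the cumulated pi system of the dipole. It expected the step to run downhill, and it thought a weak carbon-sulfur sigma bond would trim the gain.

Now we need a convention for the numbers: unless something else is named, an energy here is an electronic energy at ωB97M-V/def2-TZVP on geometries from B3LYP-D3(BJ)/def2-SVP in the gas phase, and a barrier is counted from the separated molecules. The calculation places the saddle point at a barrier of 26.2 kcal/mol in electronic energy above the separated molecules at ωB97M-V/def2-TZVP//B3LYP-D3(BJ)/def2-SVP in the gas phase. The blind forecast of 14.0 kcal/mol for the barrier in electronic energy above the separated molecules at ωB97M-V/def2-TZVP//B3LYP-D3(BJ)/def2-SVP in the gas phase came out 12.2 kcal/mol too low.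

Let us go through the kinds of energy one at a time, starting from that bare electronic value. Zero-point energy is the vibrational energy a molecule keeps even in its lowest state, which a bare electronic energy leaves out. With that term included, the saddle point stands at a barrier of 27.7 kcal/mol in electronic energy with zero-point energy above the separated molecules at ωB97M-V/def2-TZVP//B3LYP-D3(BJ)/def2-SVP in the gas phase. Next comes a barrier of 26.7 kcal/mol in enthalpy above the separated molecules at ωB97M-V/def2-TZVP//B3LYP-D3(BJ)/def2-SVP in the gas phase. The step to thermal terms brings a barrier of 39.6 kcal/mol in free energy (harmonic, 1 atm) above the separated molecules at ωB97M-V/def2-TZVP//B3LYP-D3(BJ)/def2-SVP in the gas phase. Treating the low modes differently gives a barrier of 39.6 kcal/mol in free energy (low modes after Grimme, 1 atm) above the separated molecules at ωB97M-V/def2-TZVP//B3LYP-D3(BJ)/def2-SVP in the gas phase. A change of standard state gives a barrier of 37.7 kcal/mol in free energy (harmonic, 1 M) above the separated molecules at ωB97M-V/def2-TZVP//B3LYP-D3(BJ)/def2-SVP in the gas phase. The same change, with the low modes treated as before, gives a barrier of 37.7 kcal/mol in free energy (low modes after Grimme, 1 M) above the separated molecules at ωB97M-V/def2-TZVP//B3LYP-D3(BJ)/def2-SVP in the gas phase.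

Now the starting point. A second zero yields a barrier of 30.4 kcal/mol in electronic energy above the complex of the two partners at ωB97M-V/def2-TZVP//B3LYP-D3(BJ)/def2-SVP in the gas phase. The same zero also carries a barrier of 35.5 kcal/mol in free energy (harmonic, 1 M) above the complex of the two partners at ωB97M-V/def2-TZVP//B3LYP-D3(BJ)/def2-SVP in the gas phase. Counted from the complex of the two partners the barrier in electronic energy at B3LYP-D3(BJ)/def2-SVP in the gas phase is 6.3 kcal/mol higher than counted from the separated molecules. Keep basis-set superposition in mind: with a double-zeta basis, partners that sit close use each other's basis functions, so the complex and the saddle point both come out a few kcal/mol too low relative to the separated molecules.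

Finally, where does the step lead? It ends at a reaction energy of -20.5 kcal/mol in electronic energy between the separate, relaxed molecules of the two sides at ωB97M-V/def2-TZVP//B3LYP-D3(BJ)/def2-SVP in the gas phase. The blind forecast of -33.0 kcal/mol for the reaction energy in electronic energy between the separate, relaxed molecules of the two sides at ωB97M-V/def2-TZVP//B3LYP-D3(BJ)/def2-SVP in the gas phase came out 12.5 kcal/mol too low. The path spans a reaction energy of -11.8 kcal/mol in electronic energy between the minima at the two ends of the path at ωB97M-V/def2-TZVP//B3LYP-D3(BJ)/def2-SVP in the gas phase. It also has a reaction energy of -3.9 kcal/mol in electronic energy between the minima at the two ends of the path at B3LYP-D3(BJ)/def2-SVP in the gas phase.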